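Cyanomethyl member: `C[C:3](=O)[O:9]/[CH:8]=[C:4](/CC#N)[C:2](C)=[O:1]>>C[C:3](=O)[O:1]/[C:2](C)=[C:4](/CC#N)[CH:8]=[O:9]`

Trifluoromethoxy member: `C[C:3](=O)[O:9]/[CH:8]=[C:4](/OC(F)(F)F)[C:2](C)=[O:1]>>C[C:3](=O)[O:1]/[C:2](C)=[C:4](/OC(F)(F)F)[CH:8]=[O:9]`

Each of the two reactions drawn here, read from left to right, is a 1,5-shift of an acyl group between the two oxygens of an enol ester of a 1,3-dicarbonyl compound.

One thing differs between the two drawings: the group on C4, a cyanomethyl group in the cyanomethyl member and a trifluoromethoxy group in the trifluoromethoxy member. The rest of the skeleton is shared. In each reactant, C8 carries one hydrogen and the ester oxygen O9, and it is double-bonded to C4. O9 holds the acetyl group through its carbonyl carbon C3. C4 also carries C2, the carbonyl carbon of a methyl ketone, and O1 is the ketone oxygen. In both reactions O1-C3 forms and O9-C3 breaks, which hands the acetyl group from O9 to O1. The drawn double bonds change places in the same step: C8-O9 rises to a double bond, C4-C8 drops to a single bond, C2-C4 rises to a double bond, and O1-C2 drops to a single bond. The changed group is attached directly to C4, the middle atom of the chain O1, C2, C4, C8, O9. C4 is an end of neither the forming bond nor the breaking bond. Each product is again an enol ester: C2 carries its methyl group and the ester oxygen O1 and is double-bonded to C4, while C8 is now an aldehyde carbon with O9 as its carbonyl oxygen.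

No structure is optimised anew in the solvent model: the geometries are the gas-phase ones; for either member a barrier is the height above the reactant at its lowest located minimum; no lower barrier is named where the two lie within 1.0 kcal/mol; electronic energy and the level B3LYP-D3(BJ)/def2-SVP apply to every barrier here.

In the gas phase the barrier is 18.0 kcal/mol for the cyanomethyl member and 13.8 kcal/mol for the trifluoromethoxy member: the two lie 4.2 kcal/mol apart, and the trifluoromethoxy member has the lower barrier.

For the cyanomethyl member the barrier in a conductor-like polarizable continuum model of toluene is 18.0 kcal/mol, for the trifluoromethoxy member it is 14.7 kcal/mol: the trifluoromethoxy member has the lower barrier, by 3.3 kcal/mol.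

From the gas phase to the conductor-like model of toluene the cyanomethyl member's barrier moves by 0.0 kcal/mol and the trifluoromethoxy member's by +0.9 kcal/mol; with its sign, as the trifluoromethoxy member's barrier less the cyanomethyl member's, the gap reads -4.2 kcal/mol and then -3.3 kcal/mol: a move of 0.9 kcal/mol.

Over 311 counted pairs, made of 235 reactions of this class, a barrier's move has a median size of 0.3 kcal/mol, a gap's move one of 0.2 kcal/mol, and eight of ten gaps move by no more than 0.5 kcal/mol; 175 of the pairs have a gap that is called in the gas phase: in the conductor-like model of toluene the order is kept in 158 of these, turned round in none and too close to call in 17; the count takes in this pair too.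

Should a further pair of this class come up, the gap in the gas phase carries over to the conductor-like model of toluene as it is, within 0.5 kcal/mol in eight cases of ten; a barrier by itself moves by 0.3 kcal/mol in the median, more than a gap (0.2 kcal/mol) but less than twice as far; what is counted is what the change of medium does to a pair's gap, not the error of the continuum model.

Here the gap moves by 0.9 kcal/mol, which is beyond the allowance of 0.5 kcal/mol; the trifluoromethoxy member has the lower barrier in the gas phase and in the conductor-like model of toluene alike: the order holds.

How often such an estimate holds was counted on some computed cases of the class; for further cases it may hold less often.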